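Two bonds have to be made in `Fc1c(F)c(F)c([N:5]=[N+:1]=[N-:2])c(F)c1F.FC(F)(F)C[C:7]#[CH:6]>>Fc1c(F)c(F)c(-[n:5]2[n:1][n:2][cH:6][c:7]2CC(F)(F)F)c(F)c1F`: N5-C7 and N2-C6. Nothing drawn has to break outright. The step drawn here, read from left to right, is a 1,3-dipolar cycloaddition of an azide to an alkyne.

I start with the azide. N5 carries the aryl ring, a six-membered ring with five fluorines on it. N5 is joined to N1, and N1 to N2. N1 holds the formal positive charge and N2 the formal negative one. So the chain of three nitrogens has N5 and N2 at its two ends, and these are the atoms that have to form the new bonds.

Then the alkyne. C6 is the terminal carbon and carries a hydrogen. C7 is the inner carbon and carries a methylene group, which leads on to the trifluoromethyl group. C7-C6 is the triple bond, drawn so on the left.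

Now I pair the ends as drawn. N5, with its aryl ring, goes to C7, with its side chain. N2 goes to C6, the carbon with the hydrogen. I check the right-hand side. The product holds a five-membered ring of three nitrogens and two carbons. Its aryl ring and its trifluoromethyl group are still in place. N1 gets no new bond.

That settles the connections. Energies and bond orders are a separate matter, and for those I need the convention. Unless something else is named, an energy here is an electronic energy at B3LYP-D3(BJ)/def2-SVP in the gas phase and a barrier is counted from the complex of the two partners. The bond orders are of Wiberg's kind, in the IAO basis.

I walk along the path from the reactant end. Where does the transition state lie? The transition state is reached at 30% of the stretch of the path in which the bonds change. I read N5-C7 and N2-C6 at that point. Once 30% of the stretch of the path in which the bonds change lies behind, the electronic energy at B3LYP-D3(BJ)/def2-SVP in the gas phase has come to 19.4 kcal/mol above the complex of the two partners; N5-C7 measures 2.28 Å (bond order 0.24), N2-C6 measures 2.06 Å (0.35).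

How high is that pass? The calculation gives a 19.4 kcal/mol barrier at B3LYP-D3(BJ)/def2-SVP in the gas phase, in electronic energy, above the complex of the two partners. Beside it stands a 23.4 kcal/mol barrier at ωB97M-V/def2-TZVP//B3LYP-D3(BJ)/def2-SVP in the gas phase, in electronic energy, above the complex of the two partners.

Is this transition state early or late? Early or late is judged here by the bond orders: on average the two forming bonds have come 23% of their way at the transition state (early under 40%, late over 60%), which makes it early; the place on the way, in per cent of the stretch, is a second measure. Along the path the bonds change in one stage.

I walk on along the path and read N5-C7 and N2-C6 again. Once 76% of the stretch of the path in which the bonds change lies behind, the electronic energy at B3LYP-D3(BJ)/def2-SVP in the gas phase has come to 19.9 kcal/mol below the complex of the two partners; N5-C7 measures 1.80 Å (bond order 0.84), N2-C6 measures 1.47 Å (1.12). At 76% of that stretch the path is not yet at its end: the energy there lies 42.5 kcal/mol above the minimum at the product end of the path. The step as a whole comes to a -62.4 kcal/mol reaction energy at B3LYP-D3(BJ)/def2-SVP in the gas phase, in electronic energy, between the minima at the two ends of the path.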